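How high is the barrier for `COC(=O)C[N+:8](=[CH2:3])[O-:4].CO/[CH:9]=[CH:7]/C>>COC(=O)C[N:8]1[CH2:3][C@@H:9](OC)[C@H:7](C)[O:4]1`, and what does its transition state look like?

On seeing the structures, the forecaster thought that the ester group on the methylene at nitrogen would pull electron density and lower the empty orbitals of that molecule. The step drawn here, read from left to right, is a 1,3-dipolar cycloaddition of a nitrone to an alkene. Partner A is `[CH2:3]=[N+:8]([O-:4])CC(=O)OC`, which bears C3, O4 and N8, and partner B is `C/[CH:7]=[CH:9]/OC`, which bears C7 and C9. In partner B the methoxy group stands on C9 and the methyl group on C7. As drawn, C3-C9 and O4-C7 form, and a ring of five atoms closes through N8.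

Let us follow the reasoning one step at a time. The forecaster reasoned that partner A would be the electron-poor side and partner B the electron-rich side. It expected the filled orbital of partner B to meet the empty orbital of partner A. In the forecaster's view, C7 would be the more nucleophilic alkene carbon, while C3 would be the most electrophilic atom of the dipole. The forecaster judged the drawn pairing of C3 with C9 and O4 with C7 to be mismatched. It reasoned that the climb should therefore sit somewhat above that of a matched addition. Small partners and a reactive dipole should still keep that climb in check.

The same thinking reached the lengths. The forecaster expected O4-C7 to be the shorter contact at the saddle point, because the oxygen would attack the nucleophilic C7. C3-C9 should stay the longer one, since it would join the electrophilic C3 to the less nucleophilic C9 bearing the methoxy group. The forecaster reasoned that two pi bonds would give way to two sigma bonds, so the reaction should release much energy and the transition state should come early.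

Now to the calculation, beginning with the geometry. The optimised saddle point has a C3-C9 distance of 2.17 Å at the transition state. The forecast of 2.24 Å for C3-C9 is 0.07 Å longer than the calculated value and counts as a hit. Next comes an O4-C7 distance of 2.12 Å. The forecast of 2.08 Å for O4-C7 is 0.04 Å shorter than the calculated value and counts as a hit. For scale, the ring at the close of the step has a C3-C9 distance of 1.55 Å at the product end of the path and an O4-C7 distance of 1.44 Å.

How far have the bonds come? Here bond orders are Wiberg bond orders in the IAO basis and charges are IAO charges, at B3LYP-D3(BJ)/def2-SVP. The saddle point carries a bond order of 0.40 for C3-C9 at the transition state and a bond order of 0.34 for O4-C7. Among the bonds already there, it has a bond order of 1.33 for C3-N8, a bond order of 1.45 for C9-C7 and a bond order of 1.22 for N8-O4. In terms of progress, C3-C9 has made 41% of its change in bond order, and O4-C7 has made 36% of its change in bond order. The two forming bonds have made 38% of their change in bond order on average. The blind forecast that the transition state would be early holds: the saddle point is early. At the transition state, C3-C9 and O4-C7 are about equally far along, and along the path the bonds change in one stage.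

Charge moves between the partners as well: partner A has taken up 0.09 e of charge at the transition state, and partner B has given up 0.09 e of charge at the transition state. Turning to the frontier orbitals, the gap from the HOMO of partner B to the LUMO of partner A at B3LYP-D3(BJ)/def2-SVP, 5.0 eV, is smaller than the gap from the HOMO of partner A to the LUMO of partner B at B3LYP-D3(BJ)/def2-SVP, 7.0 eV.

That brings us to the energies, and for these, unless the sentence names something else, read every energy as electronic energy with zero-point energy at ωB97M-V/def2-TZVP on geometries from B3LYP-D3(BJ)/def2-SVP in the gas phase and every barrier as measured from the separated molecules. The whole step comes with a -31.5 kcal/mol reaction energy at ωB97M-V/def2-TZVP//B3LYP-D3(BJ)/def2-SVP in the gas phase, in electronic energy with zero-point energy, between the separate, relaxed molecules of the two sides. Reaching the saddle point takes 15.9 kcal/mol of electronic energy to distort partner A into its transition-state shape at B3LYP-D3(BJ)/def2-SVP in the gas phase. It also takes 12.1 kcal/mol of electronic energy to distort partner B into its transition-state shape at B3LYP-D3(BJ)/def2-SVP in the gas phase. The partners in contact show an electronic interaction energy of -21.3 kcal/mol between the two distorted partners at the transition state at B3LYP-D3(BJ)/def2-SVP in the gas phase.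

Two barriers remain. One is a barrier of 6.6 kcal/mol at B3LYP-D3(BJ)/def2-SVP in the gas phase, in electronic energy, above the separated molecules. The climb you asked about comes out as a barrier of 15.2 kcal/mol at ωB97M-V/def2-TZVP//B3LYP-D3(BJ)/def2-SVP in the gas phase, in electronic energy with zero-point energy, above the separated molecules. The blind forecast of 14.5 kcal/mol for the barrier in electronic energy with zero-point energy above the separated molecules at ωB97M-V/def2-TZVP//B3LYP-D3(BJ)/def2-SVP in the gas phase lies 0.7 kcal/mol under the calculated value and counts as a hit.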